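`C/[C:2](C1CC1)=[S+:1]\[O-:8].COC(=O)[CH:4]=[CH2:5]`

Notes to self, reading the drawing. C2 carries a methyl group and the group that varies, and it is double-bonded to S1, which in turn holds O8; S1 is drawn with a plus charge and O8 with a minus charge. The partner in all six members is `[CH2:5]=[CH:4]C(=O)OC`: C4 carries the ester group and C5 is the bare methylene end. Worked drawing, using the cyclopropyl member: `C/[C:2](C1CC1)=[S+:1]\[O-:8].COC(=O)[CH:4]=[CH2:5]>>COC(=O)[C@@H:4]1[O:8][S:1][C@:2](C)(C2CC2)[CH2:5]1`.

Two bonds form, C2-C5 and O8-C4, and a ring of five atoms closes through C2, S1, O8, C4 and C5. C2-S1 drops to a single bond, and C5-C4 drops to a single bond. C2 ends up with four neighbours: the methyl group, the varied group, S1 and C5. C4 ends up bonded to O8, C5 and the ester group. For comparison, the product of the 1,3-dioxolan-2-yl member is `COC(=O)[C@@H]1C[C@](C)(C2OCCO2)SO1`, and it has the same ring.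

The one thing that changes is the group on C2, directly on a reacting atom. Three members attach it through a carbon with one hydrogen and two further neighbours. In cyclopropyl those neighbours are carbons of a three-membered ring, in 1,3-dioxolan-2-yl (`C/[C:2](=[S+:1]\[O-:8])C1OCCO1`) they are the oxygens of a five-membered ring, and in isopropyl they are two methyl groups. The other three members attach it through a methylene. That methylene bears a methyl group in ethyl, an ethyl group in propyl and a methoxy group in methoxymethyl (`COC/[C:2](C)=[S+:1]/[O-:8]`). Both groups with oxygen hold it on the carbon bonded to C2: two oxygens in 1,3-dioxolan-2-yl, one in methoxymethyl.

What would one guess from this alone? The forecaster reasoned that C2 would act as the nucleophilic end and that the acrylate would be the electron-poor partner. Electron donation into the dipole should lower the barrier, and a large group at C2 should raise it. The forecaster expected that cyclopropyl would give the lowest barrier because it would donate strongly through its bent bonds and stay slim. Propyl and ethyl should come next as simple alkyl donors, and propyl should sit just below ethyl on a marginally stronger inductive push. Methoxymethyl should sit above those two because its oxygen would withdraw inductively and weaken C2 as a nucleophile. Isopropyl should come next because its two methyl groups would hinder the approaching alkene and outweigh its donor character. The 1,3-dioxolan-2-yl group should give the highest barrier because it would add two withdrawing oxygens to that same branching.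

Now the barriers. What follows is electronic energy at ωB97M-V/def2-TZVP on geometries from B3LYP-D3(BJ)/def2-SVP in the gas phase wherever nothing else is named, with each barrier counted from the separated molecules. The blind forecast that the barriers would rise in the order the cyclopropyl member, the propyl member, the ethyl member, the methoxymethyl member, the isopropyl member and the 1,3-dioxolan-2-yl member stays open: the calculation does not settle it: in rising order of the barrier in electronic energy above the separated molecules at ωB97M-V/def2-TZVP//B3LYP-D3(BJ)/def2-SVP in the gas phase: the ethyl member, 18.8 kcal/mol, and the methoxymethyl member, 18.8 kcal/mol, and the 1,3-dioxolan-2-yl member, 19.0 kcal/mol, and the cyclopropyl member, 19.0 kcal/mol, and the propyl member, 19.1 kcal/mol, and the isopropyl member, 19.4 kcal/mol, about the same. The calculation leaves a range of 0.6 kcal/mol between the lowest and the highest value of the barrier in electronic energy above the separated molecules at ωB97M-V/def2-TZVP//B3LYP-D3(BJ)/def2-SVP in the gas phase in the series.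

Which other quantity moves from member to member? The reaction energy comes up next.

In rising order of the reaction energy in electronic energy between the separate, relaxed molecules of the two sides at ωB97M-V/def2-TZVP//B3LYP-D3(BJ)/def2-SVP in the gas phase: the 1,3-dioxolan-2-yl member, -35.7 kcal/mol; the methoxymethyl member, -31.3 kcal/mol, and the cyclopropyl member, -30.4 kcal/mol, about the same; the ethyl member, -29.2 kcal/mol, and the propyl member, -28.7 kcal/mol, and the isopropyl member, -28.2 kcal/mol, about the same.

On to the bonds at the saddle point. By bond order is meant the Wiberg bond order in the IAO basis, by charge the IAO charge, at B3LYP-D3(BJ)/def2-SVP. The transition state is early in all six members. Two members make a useful pair here, the ring and the open branched group. At the transition state of the cyclopropyl member, C2-C5 is further along than O8-C4: C2-C5 has made 47% of its change in bond order at the transition state of the cyclopropyl member, and O8-C4 has made 26% of its change in bond order. For the other one, C2-C5 has made 50% of its change in bond order at the transition state of the isopropyl member, and O8-C4 has made 26% of its change in bond order.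

Then the distance across the O8-C4 gap. The optimised structures have O8-C4 measuring 2.27 Å at the transition state of the cyclopropyl member, O8-C4 measuring 2.27 Å at the transition state of the 1,3-dioxolan-2-yl member and O8-C4 measuring 2.30 Å at the transition state of the ethyl member. Beside those stand O8-C4 measuring 2.29 Å at the transition state of the methoxymethyl member, O8-C4 measuring 2.30 Å at the transition state of the propyl member and O8-C4 measuring 2.29 Å at the transition state of the isopropyl member.

Last quantity to note down: the charge on the atom that carries the varied group. The oxygen-bearing groups give C2 with a charge of -0.14 e at the transition state of the 1,3-dioxolan-2-yl member and C2 with a charge of -0.12 e at the transition state of the methoxymethyl member. The purely carbon groups give C2 with a charge of -0.09 e at the transition state of the cyclopropyl member, C2 with a charge of -0.09 e at the transition state of the ethyl member and C2 with a charge of -0.09 e at the transition state of the propyl member, and then C2 with a charge of -0.09 e at the transition state of the isopropyl member.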